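I look at the reacting atoms first. In the azide `C[Si](C)(C)[N:3]=[N+:7]=[N-:1]`, N3 carries the trimethylsilyl group, N7 stands in the middle and N1 is the bare terminal nitrogen. In the alkyne `[CH:2]#[C:5]COC(=O)OC`, C2 is the terminal carbon and bears one hydrogen. C5 carries the methylene arm, and that arm ends in the methyl carbonate group. The step as drawn is `C[Si](C)(C)[N:3]=[N+:7]=[N-:1].COC(=O)OC[C:5]#[CH:2]>>COC(=O)OC[c:5]1[n:3]([Si](C)(C)C)[n:7][n:1][cH:2]1`.

As drawn, from left to right, this step is a 1,3-dipolar cycloaddition of an azide to an alkyne.

I read the product next. Two bonds form, N3-C5 and N1-C2. The atoms N3, N7, N1, C2 and C5 end up in a five-membered ring, with the silyl group on N3 and the arm on the neighbouring C5.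

Now I take up the forecast made from these structures. The forecaster reasoned that N3 with its silyl group would sit beside C5 with its arm, and that this pairing would carry a penalty. It judged the orbital gap to be ordinary for an azide and an alkyne. It expected the barrier to be the generic cost of such a pair plus that penalty. The forecaster expected a strong release of energy on forming the ring with its two new sigma bonds. It thought the neighbouring silyl group and arm would take a little of that back.

I need a reference before I place any energy. Unless something else is named, barriers are counted from the separated molecules and given in electronic energy, in the gas phase, at ωB97M-V/def2-TZVP//B3LYP-D3(BJ)/def2-SVP.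

I start with the bare height, and the calculation gives a barrier that comes to 18.7 kcal/mol in electronic energy above the separated molecules at ωB97M-V/def2-TZVP//B3LYP-D3(BJ)/def2-SVP in the gas phase. On the height of this saddle point, the blind forecast of 27.0 kcal/mol for the barrier in electronic energy above the separated molecules at ωB97M-V/def2-TZVP//B3LYP-D3(BJ)/def2-SVP in the gas phase lies 8.3 kcal/mol over the calculated value.

Now I change the kind of energy, one choice at a time. Zero-point energy comes in first, and I get a barrier that comes to 19.7 kcal/mol in electronic energy with zero-point energy above the separated molecules at ωB97M-V/def2-TZVP//B3LYP-D3(BJ)/def2-SVP in the gas phase.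

The enthalpy of activation is the heat content of the saddle point minus that of the separated molecules, with zero-point and thermal terms included. Here I find a barrier that comes to 19.1 kcal/mol in enthalpy above the separated molecules at ωB97M-V/def2-TZVP//B3LYP-D3(BJ)/def2-SVP in the gas phase.

Harmonic free energy is my next stop, and it brings a barrier that comes to 33.7 kcal/mol in free energy (harmonic, 1 atm) above the separated molecules at ωB97M-V/def2-TZVP//B3LYP-D3(BJ)/def2-SVP in the gas phase.

I switch the treatment of the low modes and find a barrier that comes to 34.3 kcal/mol in free energy (low modes after Grimme, 1 atm) above the separated molecules at ωB97M-V/def2-TZVP//B3LYP-D3(BJ)/def2-SVP in the gas phase.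

The standard state is my last switch. The harmonic treatment now has a barrier that comes to 31.8 kcal/mol in free energy (harmonic, 1 M) above the separated molecules at ωB97M-V/def2-TZVP//B3LYP-D3(BJ)/def2-SVP in the gas phase. The Grimme treatment has a barrier that comes to 32.4 kcal/mol in free energy (low modes after Grimme, 1 M) above the separated molecules at ωB97M-V/def2-TZVP//B3LYP-D3(BJ)/def2-SVP in the gas phase.

I go back to electronic energy, keep the geometries and change the level. On the geometries optimised at B3LYP-D3(BJ)/def2-SVP, the saddle point's and those of the minima on both sides, the barrier in electronic energy above the separated molecules in the gas phase comes to 11.3 kcal/mol at B3LYP-D3(BJ)/def2-SVP, 15.5 kcal/mol at M06-2X/6-31G(d), 11.5 kcal/mol at PBE0-D3(BJ)/def2-SVP, 21.6 kcal/mol at ωB97X-D/def2-TZVP and 18.7 kcal/mol at ωB97M-V/def2-TZVP.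

I walk on to the product. The path ends with a reaction energy of -64.2 kcal/mol in electronic energy between the minima at the two ends of the path at ωB97M-V/def2-TZVP//B3LYP-D3(BJ)/def2-SVP in the gas phase. The free molecules give a reaction energy of -70.4 kcal/mol in electronic energy between the separate, relaxed molecules of the two sides at ωB97M-V/def2-TZVP//B3LYP-D3(BJ)/def2-SVP in the gas phase. The blind forecast of -58.0 kcal/mol for the reaction energy in electronic energy between the separate, relaxed molecules of the two sides at ωB97M-V/def2-TZVP//B3LYP-D3(BJ)/def2-SVP in the gas phase lies 12.4 kcal/mol over the calculated value.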